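`C[C-:4](C)[NH+:9]=[CH2:7].N[C@H:3]1N[CH2:1]1`

The forecaster thought first of C4 as the attacking end of one molecule and of C3 as the receiving end of the other. Before that reasoning is retold, what has to be known is who is who: partner A is `[CH2:7]=[NH+:9][C-:4](C)C`, which bears C4, C7 and N9, and partner B is `N[C@@H:3]1[CH2:1]N1`, which bears C1 and C3. As drawn, C4 carries a formal negative charge and two methyl groups, N9 carries the formal positive charge, and C7 is a methylene end. In the other molecule C1 and C3 share a three-membered ring with a nitrogen, and C3 also bears an amino group. The whole change reads `C[C-:4](C)[NH+:9]=[CH2:7].N[C@H:3]1N[CH2:1]1>>C[C:4]1(C)[NH:9][CH2:7][CH2:1]N[CH:3]1N`. C4-C3 forms, C7-C1 forms, and C3-C1 breaks, so a six-membered ring with two nitrogens results.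

The forecaster reasoned that the amino group and the ring nitrogen could support positive charge at C3 as the ring bond stretched. It reasoned that C4-C3 should therefore be partly made at the saddle point, and that C3-C1 should be stretched clearly beyond a normal bond while still present. The forecaster argued that cutting a ring bond between two carbons would be costly, and that the two methyl groups on C4 would resist the approach to C3. It thought that the nucleophilic carbon and the developing cation would give some of that cost back, and that the ring bond would have to open widely before the new bond could repay it. The forecaster pictured one bond about midway broken, one about midway made and the remaining one scarcely started, and it concluded that the transition state would be central.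

What does the geometry of the saddle point look like? The reacting atoms form a ring of five atoms there. How wide is the gap that C4 must close? The optimised structure has C4-C3 at 2.58 Å at the transition state; the forecast of 2.25 Å for C4-C3 came out 0.33 Å too short. And the ring bond that has to open? From C3-C1 at 1.48 Å at the reactant end of the path it arrives at C3-C1 at 1.97 Å at the transition state. On this length, the forecast of 2.05 Å for C3-C1 came out 0.08 Å too long, which counts as a hit. The other new bond completes the geometry: C4-C3 at the transition state, 2.58 Å, is longer than C7-C1, 2.38 Å.

Lengths alone do not tell how far each bond has changed, and that needs a definition: by bond order is meant the Wiberg bond order in the IAO basis, by charge the IAO charge, at B3LYP-D3(BJ)/def2-SVP. On that scale, C3-C1 has covered 48% of the way to its product bond order at the transition state, while C4-C3 has covered 26% of the way to its product bond order and C7-C1 has covered 32% of the way to its product bond order. The forecaster's guess that C4-C3 would be further along than C7-C1 does not hold. On average the three forming and breaking bonds stand at 35% of their change in bond order. Where on the path does that place the saddle point? The blind forecast that the transition state would be central does not hold: this is an early transition state.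

What remains to be asked is the height, and a height needs a convention: barriers are counted from the complex of the two partners; unless something else is named they are given in electronic energy, in the gas phase, at ωB97M-V/def2-TZVP//B3LYP-D3(BJ)/def2-SVP. The end point of the path is set by a reaction energy of -64.6 kcal/mol in electronic energy between the minima at the two ends of the path at ωB97M-V/def2-TZVP//B3LYP-D3(BJ)/def2-SVP in the gas phase. Where does the cost arise? In the calculation, the 11.1 kcal/mol of electronic energy to distort partner A, the 44.7 kcal/mol of electronic energy to distort partner B and the electronic interaction energy of -15.0 kcal/mol between them add up to the barrier of 40.8 kcal/mol in electronic energy above the separated molecules at B3LYP-D3(BJ)/def2-SVP in the gas phase. For the climb itself the computed value is a barrier of 56.6 kcal/mol in electronic energy above the complex of the two partners at ωB97M-V/def2-TZVP//B3LYP-D3(BJ)/def2-SVP in the gas phase. Against that number, the blind forecast of 33.0 kcal/mol for the barrier in electronic energy above the complex of the two partners at ωB97M-V/def2-TZVP//B3LYP-D3(BJ)/def2-SVP in the gas phase came out 23.6 kcal/mol too low.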